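`COC(OC)[C:5](C(OC)OC)=[O+:7][O-:4].[OH2:8]`

Look at C5 in this step and you find a dimethoxymethyl group on each side of it: `COC(OC)[C:5](C(OC)OC)=[O+:7][O-:4].[OH2:8]>>COC(OC)[C:5](C(OC)OC)([O:7][OH:4])[OH:8]`. As drawn, from left to right, this step is an addition of the O-H bond of a single water or alcohol molecule across a carbonyl oxide, computed in the gas phase. What makes up the left-hand side? Each dimethoxymethyl group is a carbon with one hydrogen and two methoxy groups, bonded to C5 through that carbon. C5 carries a double bond to O7, and O7 is bonded in turn to the terminal oxygen O4. As drawn, O7 has a formal positive charge and O4 a formal negative charge. And the partner? A single water molecule: O8 with two hydrogens, one of them named H8. Now turn to the right-hand side, where you have one molecule. Which bonds are new there? C5-O8 forms, which places a hydroxyl group on C5. O4-H8 forms, which gives a hydroperoxy group on C5 through O7. Which bond is gone? O8-H8 breaks: H8 passes from O8 to O4. C5-O7 drops to a single bond. You can now count four single bonds at C5: to O7, to O8 and to the two dimethoxymethyl carbons. The product is a neutral molecule with formal charges on none of its atoms. Both levels are run on one set of geometries, from B3LYP-D3(BJ)/def2-SVP; a reaction energy is the difference between the separate, relaxed molecules of the two sides; the comparison is of electronic energies in the gas phase. This step's reaction energy is -53.9 kcal/mol at B3LYP/def2-SVP and -56.8 kcal/mol at B3LYP-D3(BJ)/def2-SVP: the reaction energy shifts by -2.9 kcal/mol. Over 124 counted steps of this class, the median shift is -4.9 kcal/mol, with eight of ten between -6.9 kcal/mol and -2.9 kcal/mol; this step, one of those counted, lies at the upper end of that span. For a further step in this class, the class's rule gives that step's reaction energy at B3LYP-D3(BJ)/def2-SVP as the one at B3LYP/def2-SVP less 4.9 kcal/mol, allowing 2.0 kcal/mol, as far as that span reaches from the median; what the margin covers is the shift's spread among the counted steps, not the error of either level. Applied to this step, the rule turns -53.9 kcal/mol into -58.8 kcal/mol (less 4.9 kcal/mol), against -56.8 kcal/mol at B3LYP-D3(BJ)/def2-SVP, a gap of 2.0 kcal/mol, inside the margin; if the 4.9 kcal/mol is left out, the gap comes to 2.9 kcal/mol.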